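`c1ccc(C[C@H]2N(S(N(CS(=O)(=O)[CH2:9])C2=O)(=O)=O)Cc2ccccc2)cc1.O=S(=O)(c1ccccc1)[CH:2]=[CH2:6]`

C9-C6 and C6-C2 are the two bonds to look at in `c1ccc(C[C@H]2N(S(N(CS(=O)(=O)[CH2:9])C2=O)(=O)=O)Cc2ccccc2)cc1.O=S(=O)(c1ccccc1)[CH:2]=[CH2:6]>>c1ccc(cc1)C[C@@H]1C(N(S(=O)(=O)N1Cc1ccccc1)CS([CH2:9][CH2:6][CH:2]S(=O)(=O)c1ccccc1)(=O)=O)=O`.

C9-C6 forms between C9 of the substrate and C6, the terminal methylene carbon of the phenyl vinyl sulfone. C6-C2 turns into a single bond.

The change drawn is an attack of a carbon radical on an alkene with an acceptor group.

Which groups stand next to the reacting atoms? C9 is a methylene carbon bonded to a sulfonyl sulfur. That sulfur is joined through another methylene group to a nitrogen of a five-membered ring, and the ring holds a carbonyl group and a sulfonyl group of its own. C2 bears the phenylsulfonyl group, and C6 bears two hydrogens. In the product the radical centre is C2, next to that phenylsulfonyl group.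

How close do C9 and C6 come at the saddle point? The computed structure shows a C9-C6 separation of 2.31 Å at the saddle, set beside C9-C6 measuring 1.54 Å at the path's product end.

And how far has C6-C2 stretched there? The computation gives a C6-C2 length of 1.32 Å at the path's reactant end, C6-C2 at 1.35 Å at the saddle and C6-C2 at 1.49 Å in the path's last minimum.

How high is the barrier, and where does the step finish? For these energies, the scale is gas-phase free energy (low modes after Grimme, at 298 K and 1 atm), from the two partners' complex. The source of energies and structures is a neural network potential named OrbMol v2.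

This step has a barrier of 11.4 kcal/mol. Its balance comes out as a reaction energy of -19.5 kcal/mol from one end of the path to the other. The barrier counts from one arrangement and conformer of the partners, and a lower one is not ruled out. The potential approximates ωB97M-V/def2-TZVPD.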